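How high does the barrier lie? I look at the drawing first.

`c12nc(C)n(c1cccc2)CC1CC[N:3]([CH2:4][C:5](=[O:6])[NH:7][c:1]2cc(ccc2Cl)C(F)(F)F)CC1`

I read the chain from the piperidine nitrogen N3 through the methylene C4 to the carbonyl carbon C5, which holds O6 and N7. N7 carries H7 and an aryl ring at C1. That ring has a chlorine on the carbon beside C1 and a trifluoromethyl group meta to C1 on the other side. The moving part is C5-N7. No bond forms or breaks: this is a rotation about the bond from carbon to nitrogen in an N-aryl amide. The far carbon of the piperidine ring holds a methylene leading to a methylbenzimidazole, and I set that end aside. The neural network potential OrbMol v2 provided both geometries and energies.

The forecaster saw the kind of step, the drawing and a short note on the start, and no number. It took C5-N7 for an amide link whose turn had to break the overlap between the nitrogen lone pair and the carbonyl. With H7 on the side of O6, the aryl ring sat opposite the oxygen and against the methylene C4, a crowded form, so it placed the start on the high-energy side and called the step downhill. It saw the end form gaining a contact from H7 to the amine nitrogen N3, a ring lying flat with its ortho hydrogen near O6, and relief from the clash between ring and methylene. It judged the barrier lowered, since the aryl ring with its chlorine and trifluoromethyl groups already shared the nitrogen lone pair and the ortho chlorine unsettled the planar start. At the saddle it pictured N7 turning pyramidal while the bond lost its double-bond character and stretched.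

Now I open the calculation. H7 and C1 trade places: H7 is on the side of O6 before the turn, C1 after the turn. I walk the path atom by atom. C5-N7 is 1.37 Å before the turn, 1.44 Å at the saddle and 1.37 Å after the turn. At the saddle point the angle sum at N7 comes to about 350°; it is 359° before the turn and 360° after the turn. At the transition state H7 and C1 straddle the carbonyl plane and lean away from O6. The torsion angle O6-C5-N7-H7 reads 96° in the transition state, against about -5° before the turn and about 180° after the turn. The torsion O6-C5-N7-C1 is about -170° before the turn, -121° at the transition state and about -5° after the turn. Before the turn C5-O6 is 1.22 Å, at the saddle point 1.20 Å, after the turn 1.21 Å. I keep going down the path. At the saddle point the distance H7···N3 comes to 3.2 Å; it is 4.0 Å before the turn and 2.1 Å after the turn. A turn about N7-C1 comes with the motion. Now the verdict on the geometry. The guess of 1.44 Å for the axis at the transition state met the computed value.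

Energies come next. The scale is gas-phase electronic energy, from the starting form. I read off a barrier of 8.7 kcal/mol. One initial conformer lies behind the barrier. Now the verdict on the climb. The guess for the barrier, 12.5 kcal/mol, was 3.8 kcal/mol too high. The step ends 4.5 kcal/mol below its start. I also note 13.2 kcal/mol for the reverse step. OrbMol v2 was trained to match ωB97M-V/def2-TZVPD. The last verdict is still open. On end minus start the forecaster gave -6.0 kcal/mol, which is 1.5 kcal/mol too low. I close the account with one limit on it. Just one of the two paths over the top was followed.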